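Let's read the structures before anything else, so here is the reaction as drawn: `CC(=O)[C:7]#[N+:6][S-:3].FC(F)(F)Oc1ccc([C:2]#[N:1])cc1>>CC(=O)[c:7]1[n:6][s:3][c:2](-c2ccc(OC(F)(F)F)cc2)[n:1]1`

Start with the left-hand molecule, `CC(=O)[C:7]#[N+:6][S-:3]`. Its chain runs from an acetyl group through C7 to N6 and on to S3. You can see that C7 carries the acetyl group directly, N6 sits in the middle of the chain with a formal positive charge, and S3 stands at the terminus with a formal negative charge. C7-N6 is drawn as a triple bond.

Now take the other molecule, `[N:1]#[C:2]c1ccc(OC(F)(F)F)cc1`. It has a cyano group: N1 is the terminal nitrogen, and C2 is joined by a triple bond to N1 and by a single bond to a benzene ring. On that ring, para to the cyano group, sits a trifluoromethoxy group.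

The product has a five-membered ring with one sulfur, two nitrogens and two carbons. Read around that ring and you meet C7, N6, S3, C2 and N1, and then C7 again. C7 keeps the acetyl group and C2 keeps the benzene ring. Two new bonds close the ring: C7-N1 forms and S3-C2 forms. C7-N6 and N1-C2, both triple as drawn on the left, stand in the ring on the right.

The step drawn here, read from left to right, is a 1,3-dipolar cycloaddition of a nitrile sulfide to a nitrile.

That leaves what a drawing cannot tell you, and for this you turn to the calculation. Keep two conventions in mind for everything that comes now. Barriers are counted from the complex of the two partners; unless something else is named they are given in electronic energy, in the gas phase, at B3LYP-D3(BJ)/def2-SVP. Bond orders are Wiberg bond orders in the IAO basis.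

Now follow the path from the reactant end. Where does the transition state lie? The transition state comes at 31% of the stretch of the path in which the bonds change. And what do you find between C7 and N1, and between S3 and C2, at that point? 31% into the stretch of the path in which the bonds change, the electronic energy at B3LYP-D3(BJ)/def2-SVP in the gas phase stands at 11.9 kcal/mol above the complex of the two partners; C7-N1 is 2.03 Å long (bond order 0.31), S3-C2 is 2.73 Å long (0.22).

How high is that climb? The calculation gives a barrier of 11.9 kcal/mol in electronic energy above the complex of the two partners at B3LYP-D3(BJ)/def2-SVP in the gas phase. Right beside it stands a barrier of 14.2 kcal/mol in electronic energy above the complex of the two partners at ωB97M-V/def2-TZVP//B3LYP-D3(BJ)/def2-SVP in the gas phase.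

How far have the bond changes come at the transition state? Judged by how far the bond changes have come at the transition state, 22% on average (under 40% early, over 60% late), the transition state is early; the per cent of the stretch says where it lies on the way, which is another measure. The path has a single stage.

Now stay with C7-N1 and S3-C2: where do you find these two bonds near the close of the stretch? 99% into the stretch of the path in which the bonds change, the electronic energy at B3LYP-D3(BJ)/def2-SVP in the gas phase stands at 34.9 kcal/mol below the complex of the two partners; C7-N1 is 1.39 Å long (bond order 1.21), S3-C2 is 1.88 Å long (1.05). At 99% of that stretch the path is not yet at its end: the energy there lies 9.8 kcal/mol above the minimum at the product end of the path. For this step you have a reaction energy in electronic energy between the minima at the two ends of the path at B3LYP-D3(BJ)/def2-SVP in the gas phase that comes to -44.7 kcal/mol.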